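The reaction as drawn is `CO[C:2]1=[C:5](COC(C)=O)[CH2:1][N:4]=[N:8][CH2:9]1>>CO[C:2]([C:5](COC(C)=O)=[CH2:1])=[CH2:9].[N:4]#[N:8]`.

As drawn, from left to right, this step is a retro-Diels-Alder loss of dinitrogen from a 3,6-dihydropyridazine to a diene.

The reactant is a six-membered ring of four carbons and two nitrogens, with N4 and N8 joined by a double bond and C2 and C5 joined by another. Each nitrogen has a methylene carbon as its ring neighbour: C1 on N4, C9 on N8. Beside those methylene carbons stand the two alkene carbons, which bear the substituents: C2, bonded to C9, carries a methoxy group through its oxygen, and C5, bonded to C1, carries an acetoxymethyl group. C1 and C9 bear only hydrogens beyond their ring bonds. Two bonds break, C1-N4 and C9-N8, and the ring opens at both. The departing fragment is dinitrogen, in which N8-N4 rises to a triple bond. In the four-carbon chain, C1-C5 rises to a double bond, C2-C9 rises to a double bond, and C5-C2 drops to a single bond. C1 and C9 are the two ends of the diene, C5 and C2 its inner carbons.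

Barriers are heights above the reactant at its lowest located minimum; the geometries are those optimised in the gas phase, and a solvent model enters by single-point energies on them; the barriers told here are electronic energies, all at B3LYP-D3(BJ)/def2-SVP.

This step's barrier is 10.6 kcal/mol in the gas phase and 12.9 kcal/mol in a conductor-like polarizable continuum model of acetonitrile: a change of +2.3 kcal/mol.

With 345 steps of this class counted, the median shift of the barrier is +1.9 kcal/mol; eight of ten lie between +0.8 kcal/mol and +2.3 kcal/mol; this step belongs to those counted and lies at the upper edge of that span.

Turning to a further step of this class, the class's rule gives that step's barrier in the conductor-like model of acetonitrile as the one in the gas phase plus 1.9 kcal/mol, in most cases within 1.1 kcal/mol (so far does the span reach from its median); the margin speaks of the shift alone and leaves open whether the continuum model is right; more than half of the median shift is margin here (1.1 kcal/mol of 1.9 kcal/mol): the direction carries to a further step, the size much less so.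

Taking this step as the case, 10.6 kcal/mol plus 1.9 kcal/mol is 12.5 kcal/mol; computed in the conductor-like model of acetonitrile, the barrier is 12.9 kcal/mol; the two lie 0.4 kcal/mol apart, inside the margin; the barrier in the gas phase, left as it is, lies 2.3 kcal/mol from the value computed in the conductor-like model of acetonitrile.

How often such an estimate holds was counted on some computed cases of the class; for further cases it may hold less often.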